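`CO[C:5](=[O:8])[N-:9][N+:7]#[C:1]C#N`

Which bonds have to be made and broken among C1, O8, C5, N9 and N7 in `CO[C:5](=[O:8])[N-:9][N+:7]#[C:1]C#N>>CO[c:5]1[o:8][c:1](C#N)[n:7][n:9]1`?

The step drawn here, read from left to right, is a ring closure of an N-acyl nitrile imine to a 1,3,4-oxadiazole. The ring closes through the carbonyl oxygen of the alkoxycarbonyl group on nitrogen, not through that group's alkoxy oxygen.

What stands at these atoms in the reactant? C5 is the carbonyl carbon: it holds O8 by a double bond, and it also carries the methoxy group and N9. N9 bears the formal negative charge and is bonded to N7, which bears the formal positive charge. N7 is triply bonded to C1, and C1 carries the cyano group.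

Which bonds change? C1-O8 forms, the one new bond of the step. C5-O8 drops to a single bond, and N9-C5 rises to a double bond. C1-N7, triple in the reactant, is double in the product. No bond breaks.

What is the product? It is a five-membered ring of C5, O8, C1, N7 and N9, with neither formal charge left.

The barriers told here are electronic energies, all at B3LYP-D3(BJ)/def2-SVP; no structure was relaxed in a solvent model: each such model acts on the gas-phase geometries as they are; a barrier is counted from the reactant at its lowest located minimum. From the gas phase to a conductor-like polarizable continuum model of acetonitrile this step's barrier goes from 14.1 kcal/mol to 14.7 kcal/mol, and the shift is +0.6 kcal/mol. Taking the 134 counted steps of the class together, the barrier shifts by a median of +1.5 kcal/mol, in eight of ten steps by +0.6 kcal/mol to +1.9 kcal/mol; this step is one of the counted; it lies at the lower edge of that span. With a further step of the class in view, its barrier in the gas phase plus 1.5 kcal/mol stands for the one in the conductor-like model of acetonitrile; the margin on that is 0.9 kcal/mol (so far does the span reach from its median); such a margin leaves the continuum model's own error aside; more than half of the median shift is margin here (0.9 kcal/mol of 1.5 kcal/mol): the direction carries to a further step, the size much less so. For the step at hand, 14.1 kcal/mol plus 1.5 kcal/mol gives 15.6 kcal/mol; the calculation in the conductor-like model of acetonitrile gives 14.7 kcal/mol, and that leaves 0.9 kcal/mol, inside the margin; had nothing been added, only 0.6 kcal/mol would lie between the two: this step is served better without the rule.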